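The forecaster had the drawn structures, the list of bonds that change, and the kind of number that was wanted. It had no energy, no distance and no bond order from any calculation. What anyone can read from the drawings is this: partner A is `[CH2:2]=[CH:7][C:5](=[CH2:3])S(C)(=O)=O`, which bears C2, C3, C5 and C7, and partner B is `[CH2:6]=[C:8](Cl)C=O`, which bears C6 and C8. The four carbons of partner A run C2, C7, C5, C3, and the methylsulfonyl group stands on C5. In partner B the chlorine and the formyl group both stand on C8, while C6 is a plain methylene end. C2-C8 forms and C3-C6 forms, so a six-membered ring closes. In the drawn product C2-C7 drops to a single bond, C5-C3 drops to a single bond and C8-C6 drops to a single bond. C7-C5 rises to a double bond. The whole change is `CS(=O)(=O)[C:5]([CH:7]=[CH2:2])=[CH2:3].O=C[C:8](Cl)=[CH2:6]>>CS(=O)(=O)[C:5]1=[CH:7][CH2:2][C@@:8](Cl)(C=O)[CH2:6][CH2:3]1`.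

From these drawings the forecaster reasoned toward a barrier. It thought that the sulfonyl group would drain electron density from the four-carbon unit. It reasoned that chlorine and formyl would make the other double bond electron-poor as well. Two such partners should give each other weak help at the transition state, so the forecaster expected a barrier above that of an ordinary pairing.

On the geometry, the forecaster expected two unequal forming bonds. It reasoned that C8 would become a quaternary carbon and would be the end whose attachment the polarisation of its double bond helps the least, so C2-C8 should be the longer contact. C6 was thought to be the open and more electrophilic end, so C3-C6 should be the shorter one. The forecaster thought that the sulfonyl group would work partly against this, so the difference should stay moderate. As to the look of the transition state, the forecaster pictured both bonds roughly midway between contact and full bond, and it concluded that the transition state would be central.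

Now to the optimised saddle point, which has the six reacting atoms in a ring, is endo and has the formyl group s-cis to the C8-C6 double bond, with a single imaginary frequency of 492i cm-1. For the bond to the carbon that bears chlorine and formyl, the structure shows a C2-C8 distance of 2.73 Å at the transition state. On that length, the forecast of 2.45 Å for C2-C8 is 0.28 Å shorter than the calculated value. The bond to the methylene end comes out with a C3-C6 distance of 2.01 Å. The forecast of 2.18 Å for C3-C6 is 0.17 Å longer than the calculated value. The motion across the saddle point can be split between the two contacts: of the stretching of the two forming bonds in the imaginary mode, C3-C6 makes up 90%.

Distances are one way to see how far a bond has come, and bond orders are another. A word on terms: by bond order is meant the Wiberg bond order in the IAO basis, by charge the IAO charge, at B3LYP-D3(BJ)/def2-SVP. In the calculation, C2-C8 stands at 17% of its change in bond order at the transition state, and C3-C6 stands at 48% of its change in bond order. Along the whole route the path has a single stage, and along the path C3-C6 changes before C2-C8. Some charge passes between the two molecules on the way up: partner A has given up 0.11 e of charge at the transition state. For the pair of new bonds, the two forming bonds have made 33% of their change in bond order on average at the transition state. Regarding the position of the saddle point along the path, the blind forecast that the transition state would be central does not hold: the transition state is early.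

That leaves the energies. The convention for them: energies are given in electronic energy at ωB97M-V/def2-TZVP//B3LYP-D3(BJ)/def2-SVP in the gas phase, unless something else is named, and a barrier is counted from the separated molecules. The ring closure as a whole has a reaction energy in electronic energy between the separate, relaxed molecules of the two sides at ωB97M-V/def2-TZVP//B3LYP-D3(BJ)/def2-SVP in the gas phase that comes to -52.6 kcal/mol. A continuum was tried as well: going from the gas phase to the SMD (solvation model based on density) continuum model of toluene at B3LYP-D3(BJ)/def2-SVP, in electronic energy, moves the barrier, counted from the separated molecules, by 0.3 kcal/mol, which counts as about the same. The same geometry was also given to another functional, which yields an 11.8 kcal/mol barrier in electronic energy above the separated molecules at M06-2X/def2-TZVP//B3LYP-D3(BJ)/def2-SVP in the gas phase. The climb from the two free molecules to the saddle point is computed as a 12.9 kcal/mol barrier in electronic energy above the separated molecules at ωB97M-V/def2-TZVP//B3LYP-D3(BJ)/def2-SVP in the gas phase. Here the blind forecast of 22.5 kcal/mol for the barrier in electronic energy above the separated molecules at ωB97M-V/def2-TZVP//B3LYP-D3(BJ)/def2-SVP in the gas phase lies 9.6 kcal/mol over the calculated value.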